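`Cc1ccc([Si:1](C)(C)[CH2:6][C:9]#[N:5])cc1`

Notes to self, for when I come back to this step. Si1 carries two methyl groups, a benzene ring with a methyl group para to the silicon, and the methylene carbon C6. C6 is bonded to C9, the carbon of the cyano group, and N5 is the nitrogen of that group.

The step as drawn: `Cc1ccc([Si:1](C)(C)[CH2:6][C:9]#[N:5])cc1>>Cc1ccc([Si:1](C)(C)[N:5]=[C:9]=[CH2:6])cc1`

The step drawn here, read from left to right, is a 1,3 shift of silicon from carbon to nitrogen in alpha-silyl nitriles.

Reading the two sides against each other: Si1-N5 forms and Si1-C6 breaks. C6-C9 rises to a double bond. C9-N5 is drawn triple on the left and double on the right. C9 stays bonded to both C6 and N5 on both sides and carries no other group. The two methyl groups and the ring stay on silicon throughout, and C6 ends as a terminal methylene. So silicon has to travel from C6 to N5, with C9 lying between them.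

What I want to pin down: how high is the saddle point for this step, how much does that number differ from level to level, and what separates the two ends of the path in energy?

The saddle point and the minima on both sides were optimised at B3LYP-D3(BJ)/def2-SVP in gas phase, and every other level here is a single point on those geometries. Unless the sentence names something else, read every energy as electronic energy at B3LYP-D3(BJ)/def2-SVP in the gas phase and every barrier as measured from the reactant at its lowest located minimum.

For the geometry's own level, the calculation finds a barrier that comes to 54.7 kcal/mol above the reactant at its lowest located minimum, in electronic energy at B3LYP-D3(BJ)/def2-SVP in the gas phase. Next comes a barrier that comes to 55.9 kcal/mol above the reactant at its lowest located minimum, in electronic energy at B3LYP/def2-SVP//B3LYP-D3(BJ)/def2-SVP in the gas phase. The third level brings a barrier that comes to 54.0 kcal/mol above the reactant at its lowest located minimum, in electronic energy at M06-2X/6-311+G(d,p)//B3LYP-D3(BJ)/def2-SVP in the gas phase.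

Now the two ends of the path, silicon on C6 at the left and silicon on N5 at the right. The geometry's own level has a 7.9 kcal/mol reaction energy between the reactant and the product, each at its lowest located minimum, in electronic energy at B3LYP-D3(BJ)/def2-SVP in the gas phase. Next comes a 6.6 kcal/mol reaction energy between the reactant and the product, each at its lowest located minimum, in electronic energy at B3LYP/def2-SVP//B3LYP-D3(BJ)/def2-SVP in the gas phase. The third level brings a 10.8 kcal/mol reaction energy between the reactant and the product, each at its lowest located minimum, in electronic energy at M06-2X/6-311+G(d,p)//B3LYP-D3(BJ)/def2-SVP in the gas phase.

What does the dispersion term do at the saddle point? At B3LYP-D3(BJ)/def2-SVP, in electronic energy, the D3(BJ) dispersion term lowers the barrier, counted from the reactant at its lowest located minimum, by 1.2 kcal/mol.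

And the third level, set against the geometry's own? With B3LYP-D3(BJ)/def2-SVP as the reference, M06-2X/6-311+G(d,p)//B3LYP-D3(BJ)/def2-SVP moves the barrier, counted from the reactant at its lowest located minimum, by no more than 0.7 kcal/mol, in electronic energy in the gas phase: the two values count as about the same.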